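`COC[N:9]=[N+:4]=[N-:2].O=S(=O)(c1ccc(Cl)cc1)[C:7]#[N:1]`

How does this azide end up in one ring with the cyano group, and how hard is the way there?

Let us begin with the bonds that have to be made: N9-C7 forms and N2-N1 forms, and no bond is drawn as broken outright in the reaction `COC[N:9]=[N+:4]=[N-:2].O=S(=O)(c1ccc(Cl)cc1)[C:7]#[N:1]>>COC[n:9]1[n:4][n:2][n:1][c:7]1S(=O)(=O)c1ccc(Cl)cc1`. Read the left side atom by atom. The azide is a chain of three nitrogens. N9 carries the methoxymethyl group and is drawn with a double bond to N4, N4 bears the formal plus charge and has a double bond to N2, and N2 at the open end bears the formal minus charge. The other reactant has a sulfur with two oxo groups, joined to a para-chlorophenyl ring on one side and to C7 on the other, and C7 is triple-bonded to N1. On the right side, the methoxymethyl group stays on N9 and the sulfonyl group stays on C7. N4-N2 and C7-N1 stay as bonds of the new ring. The product has a ring of five atoms, four of them nitrogen and one carbon.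

As drawn, from left to right, this step is a 1,3-dipolar cycloaddition of an organic azide to a cyano group.

Two matters stay open, the place of the transition state and its height, and we take them in turn along the path. For all that comes now, the level is B3LYP-D3(BJ)/def2-SVP in the gas phase, the energies are given in electronic energy and a barrier is counted from the complex of the two partners, unless something else is named, and the bond orders are of Wiberg's kind, in the IAO basis. The path has a single stage.

Keep your eye on the atom pairs N9-C7 and N2-N1. The point at 26% of the stretch of the path in which the bonds change has an electronic energy at B3LYP-D3(BJ)/def2-SVP in the gas phase of 13.7 kcal/mol above the complex of the two partners, with 2.06 Å for N9-C7 (bond order 0.24), 2.46 Å for N2-N1 (0.12).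

Where does the transition state lie? The transition state lies at 41% of the stretch of the path in which the bonds change.

How far have the bond changes come there? Judged by how far the bond changes have come at the transition state, 27% on average (under 40% early, over 60% late), the transition state is early; the per cent of the stretch says where it lies on the way, which is another measure.

And how high does the transition state stand? The calculation finds a barrier of 16.4 kcal/mol at B3LYP-D3(BJ)/def2-SVP in the gas phase, in electronic energy, above the complex of the two partners. Beside it stands a barrier of 20.4 kcal/mol at ωB97M-V/def2-TZVP//B3LYP-D3(BJ)/def2-SVP in the gas phase, in electronic energy, above the complex of the two partners.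

Now return to the pairs N9-C7 and N2-N1, beyond the transition state. The point at 49% of the stretch of the path in which the bonds change has an electronic energy at B3LYP-D3(BJ)/def2-SVP in the gas phase of 15.3 kcal/mol above the complex of the two partners, with 1.74 Å for N9-C7 (bond order 0.59), 2.22 Å for N2-N1 (0.37). The path goes on beyond the point at 49% of that stretch: the energy there is still 46.9 kcal/mol above the minimum at the product end of the path. The calculation gives a -31.6 kcal/mol reaction energy at B3LYP-D3(BJ)/def2-SVP in the gas phase, in electronic energy, between the minima at the two ends of the path.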